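`C[C@@:2]1([CH:4]=O)[CH:5]=[CH:3][CH:1]=[C:9]1C1CCCC1`

Read off the structures as drawn, one ring carbon, C2, carries a methyl group and a formyl group, and the ring carbon next to it, C9, carries a cyclopentyl group: `C[C@@:2]1([CH:4]=O)[CH:5]=[CH:3][CH:1]=[C:9]1C1CCCC1>>C[C:2]1=[CH:5][CH:3]=[CH:1][C@:9]1(C1CCCC1)[CH:4]=O`. As drawn, from left to right, this step is a [1,5]-sigmatropic shift of an acyl group around a cyclopentadiene ring. The reactant is a cyclopentadiene with a five-membered carbon ring and three substituents. C2 is its one saturated ring carbon and has four carbon neighbours: the methyl carbon, the formyl carbon C4, and the ring atoms C5 and C9. The remaining ring atoms form the diene, with double bonds at C3-C5 and C9-C1 and a single bond at C1-C3. C5, C3 and C1 each bear one hydrogen, whereas C9 bears none and carries the cyclopentyl group through a single bond. C4 bears one hydrogen and a doubly bonded oxygen, and the drawings leave that carbon-oxygen bond unchanged. The formyl group is the one that changes its place: C4-C2 breaks and C4-C9 forms, with C2 and C9 directly bonded in the ring on both sides of the arrow. The methyl group stays on C2 and the cyclopentyl group stays on C9. Within the ring, C2-C5 rises to a double bond and C1-C3 rises to a double bond, and C9-C1 drops to a single bond and C3-C5 drops to a single bond. In the product `C[C:2]1=[CH:5][CH:3]=[CH:1][C@@:9]1([CH:4]=O)C1CCCC1`, C9 is the saturated ring carbon, bearing the cyclopentyl group and the formyl group, and C2 is a double-bonded ring carbon bearing the methyl group. C2 in the reactant and C9 in the product are each drawn with a defined configuration. Counted from the reactant at its lowest located minimum: electronic energies, gas phase, geometries from B3LYP-D3(BJ)/def2-SVP throughout. From M06-2X/def2-TZVP to ωB97M-V/def2-TZVP this step's barrier goes from 13.1 kcal/mol to 14.3 kcal/mol: by +1.2 kcal/mol. The 60 steps of its class computed alike show +1.5 kcal/mol in the median for that change, eight of ten between +1.1 kcal/mol and +1.9 kcal/mol: this step lies inside that span. For a next step of this class computed alike: add the class's median to the barrier at M06-2X/def2-TZVP and allow for 0.4 kcal/mol: so near the sum came to the barrier at ωB97M-V/def2-TZVP in eight of ten or more of these steps. On this step itself 13.1 kcal/mol with the median added gives 14.6 kcal/mol, 0.3 kcal/mol from the 14.3 kcal/mol at ωB97M-V/def2-TZVP: within that allowance.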